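Here is today's case, and it is all the forecaster had to look at: `C1CC([NH2+:3][BH3-:4])C1.O=[C:5]=[O:8]>>C1CC([NH:3][BH2:4])C1.O=[CH:5][OH:8]`.

The forecaster's opening thought was that the boron-bound H4 should cross to C5 as a hydride, and that the nitrogen-bound H3 should cross to O8 as a proton. The step drawn here, read from left to right, is a transfer of two hydrogens from an amine borane to carbon dioxide. Partner A is `[BH3-:4][NH2+:3]C1CCC1`, which bears H3, N3, B4 and H4, and partner B is `O=[C:5]=[O:8]`, which bears C5 and O8.

Now read the drawing with me. Partner A carries a ring of four carbons, and that ring stays untouched on both sides of the arrow. N3 holds H3 and B4, and B4 holds H4. N3 has a formal plus charge and B4 a formal minus charge, and both are gone on the product side. C5 is doubly bonded to two oxygens, one of them O8. What must change? H3-N3 and B4-H4 break, H3-O8 and H4-C5 form, and C5-O8 drops to a single bond.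

How high should the barrier be? The forecaster argued that bending the carbon dioxide would cost energy. It reasoned that bringing two molecules into one would add an entropy penalty on top of the electronic barrier. Both charges went into its figure for the free-energy barrier.

What should the stretched bonds look like? The forecaster expected the hydride to run ahead of the proton because C5 looked strongly electrophilic. It thought the negative charge developing on O8 would then pull H3 across. From this it pictured B4-H4 as substantially stretched, and it expected H3-O8 to be a contact still fairly long.

And the look of the transition state? The forecaster judged it central because the hydride would be well advanced and the proton only partway across. It reasoned likewise that the carbon dioxide would be bent and the boron-nitrogen pi bond still unfinished.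

Now you can turn to the calculation. What follows is free energy (harmonic, 1 atm) at ωB97M-V/def2-TZVP on geometries from B3LYP-D3(BJ)/def2-SVP in the gas phase wherever nothing else is named, with each barrier counted from the separated molecules.

What does it cost to bring both partners into their transition-state shapes? The electronic distortion energy of partner A at B3LYP-D3(BJ)/def2-SVP in the gas phase, 44.6 kcal/mol, is larger than that of partner B, 41.1 kcal/mol. The 44.6 kcal/mol of electronic energy to distort partner A, the 41.1 kcal/mol of electronic energy to distort partner B and the electronic interaction energy of -70.6 kcal/mol between them add up to the barrier of 15.1 kcal/mol in electronic energy above the separated molecules at B3LYP-D3(BJ)/def2-SVP in the gas phase.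

So how high is the barrier you would have to climb? The barrier in free energy (harmonic, 1 atm) above the separated molecules in the gas phase, always with the saddle point and the minima on both sides as optimised at B3LYP-D3(BJ)/def2-SVP, comes to 23.6 kcal/mol at B3LYP-D3(BJ)/def2-SVP, 27.9 kcal/mol at M06-2X/6-311+G(d,p), 28.3 kcal/mol at M06-2X/6-31G(d), 22.2 kcal/mol at PBE0-D3(BJ)/def2-SVP and 30.8 kcal/mol at ωB97M-V/def2-TZVP. The blind forecast of 37.0 kcal/mol for the barrier in free energy (harmonic, 1 atm) above the separated molecules at ωB97M-V/def2-TZVP//B3LYP-D3(BJ)/def2-SVP in the gas phase lies 6.2 kcal/mol over the calculated value. Across the whole step, the calculation arrives at a -1.9 kcal/mol reaction energy in free energy (harmonic, 1 atm) between the separate, relaxed molecules of the two sides at ωB97M-V/def2-TZVP//B3LYP-D3(BJ)/def2-SVP in the gas phase.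

Which partner gives and which one takes? Begin with the frontier orbitals, where partner A offers the HOMO of partner A at -7.3 eV at B3LYP-D3(BJ)/def2-SVP and partner B offers the LUMO of partner B at 0.8 eV at B3LYP-D3(BJ)/def2-SVP. The gap from the HOMO of partner A to the LUMO of partner B at B3LYP-D3(BJ)/def2-SVP, 8.1 eV, is smaller than the gap from the HOMO of partner B to the LUMO of partner A at B3LYP-D3(BJ)/def2-SVP, 10.8 eV. One convention comes in here: by bond order is meant the Wiberg bond order in the IAO basis, by charge the IAO charge, at B3LYP-D3(BJ)/def2-SVP. Partner A has given up 0.38 e of charge at the transition state, and partner B has taken up 0.38 e of charge at the transition state. At the boron you find -0.36 e on B4 at the reactant end of the path and -0.08 e on B4 at the transition state. At the carbon you find 0.70 e on C5 at the reactant end of the path and 0.50 e on C5 at the transition state.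

Now the geometry. The optimised structure has H3-O8 measuring 1.25 Å. The forecast of 1.35 Å for H3-O8 is 0.10 Å longer than the calculated value and counts as a hit.

Turn to the bond that boron gives up. The path opens with B4-H4 measuring 1.22 Å at the reactant end of the path and passes through B4-H4 measuring 1.54 Å at the transition state. The forecast of 1.40 Å for B4-H4 is 0.14 Å shorter than the calculated value. The remaining two bonds show H3-N3 measuring 1.25 Å and H4-C5 measuring 1.24 Å.

How far has each bond come? Take the pair around H4 and then the pair around H3. B4-H4 has covered 67% of the way to its product bond order, and H4-C5 has covered 67% of the way to its product bond order. H3-N3 has covered 48% of the way to its product bond order, and H3-O8 has covered 49% of the way to its product bond order. On average the four forming and breaking bonds stand at 58% of their change in bond order. Along the path the bonds change in one stage, with a synchronicity of 0.89 at the transition state. The blind forecast that the transition state would be central holds: this is a central transition state.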